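`O=c1o[cH:9][cH:5][cH:4][c:3]1C(F)(F)F.c1coc([C:7]#[CH:2])n1>>O=C1O[C@@H:9]2[CH:5]=[CH:4][C@@:3]1(C(F)(F)F)[CH:2]=[C:7]2c1ncco1`

`O=c1o[cH:9][cH:5][cH:4][c:3]1Cl.c1coc([C:7]#[CH:2])n1>>O=C1O[C@H:9]2[CH:5]=[CH:4][C@:3]1(Cl)[CH:2]=[C:7]2c1ncco1`

One class holds both reactions shown: taken from left to right as drawn, either one is a Diels-Alder reaction of a 2-pyrone with an alkyne.

One group is changed: on C3 the trifluoromethyl member carries a trifluoromethyl group, and the chloro member carries a chlorine atom. The left-hand side of each reaction holds two molecules. One is the pyrone, a six-membered ring of five carbons and one oxygen, with a carbonyl carbon bonded to that oxygen. C3 is bonded to the carbonyl carbon, and C9 to the ring oxygen. The other molecule is the alkyne, the same in both members: C2 is its end carbon and bears hydrogen, and C7 bears a ring holding one nitrogen and one oxygen. The right-hand side of each reaction holds one bicyclic molecule, a six-membered carbon ring spanned by the ester bridge. Two new bonds stand there, the same in both members: C3-C2 forms, and C9-C7 forms. No link between two atoms is gone. C2-C7 is a triple bond on the left-hand side and a double bond on the right-hand side, C3-C4 and C5-C9 each drop to a single bond, and C4-C5 rises to a double bond. The changed group sits directly on C3 on both sides, an atom that takes one of the new bonds. C9 and C7 lie further off from the group.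

The structures of reactants and products were optimised once, at B3LYP-D3(BJ)/def2-SVP, and both levels use them; which member has the lower, that is the more negative, reaction energy is said only for differences above 1.0 kcal/mol; only the level changes; the reaction energies stay electronic and in the gas phase; both reaction energies are defined alike: the difference between the separate, relaxed molecules of the two sides, with the left-hand side subtracted.

At B3LYP/def2-SVP, -35.0 kcal/mol is computed as the reaction energy of the trifluoromethyl member, -33.3 kcal/mol as that of the chloro member: a difference of 1.7 kcal/mol, and the trifluoromethyl member lies lower.

At B3LYP-D3(BJ)/def2-SVP the reaction energy of the trifluoromethyl member is -43.9 kcal/mol and that of the chloro member -41.9 kcal/mol, so that the trifluoromethyl member lies 2.0 kcal/mol lower.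

The difference, the chloro member's reaction energy less the trifluoromethyl member's, is what a formal exchange would cost or give: the chloro member's reaction forwards together with the trifluoromethyl member's backwards.

Putting B3LYP-D3(BJ)/def2-SVP in place of B3LYP/def2-SVP shifts the trifluoromethyl member's reaction energy by -8.9 kcal/mol and the chloro member's by -8.6 kcal/mol: the difference goes from +1.7 kcal/mol to +2.0 kcal/mol, a change of 0.3 kcal/mol.

The count for this class covers 550 pairs built from 320 reactions: one reaction energy shifts by 8.9 kcal/mol and a pair's difference by 1.2 kcal/mol (median sizes); in eight pairs out of ten the difference changes by 2.3 kcal/mol at most; 433 pairs can be ranked at B3LYP/def2-SVP, and at B3LYP-D3(BJ)/def2-SVP the ranking is unchanged in 377, reversed in 4 and lost, as too close, in 52; this pair was itself counted for the class.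

For one more pair from the class, the difference at B3LYP/def2-SVP is kept as the estimate at B3LYP-D3(BJ)/def2-SVP, with 2.3 kcal/mol either way covering eight cases out of ten; of the 433 ranked pairs the ranking survives in 377; one reaction energy alone shifts by 8.9 kcal/mol in the median, at least double the 1.2 kcal/mol of a difference; what is measured is the change of level, not the error of either level.

Held against that rule, this pair's difference changes by 0.3 kcal/mol, within the rule's 2.3 kcal/mol; at B3LYP/def2-SVP as at B3LYP-D3(BJ)/def2-SVP, the lower reaction energy belongs to the trifluoromethyl member.

How often such an estimate holds was counted on some computed cases of the class; for further cases it may hold less often.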